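Start with what hangs on the reacting carbons in the drawing: `c1ccc([C:7]2([N+:8](=[O:4])[O-:2])CCC[CH2:1]2)cc1>>[O:4]=[N:8][OH:2].c1ccc([C:7]2=[CH:1]CCC2)cc1`. The step drawn here, read from left to right, is a five-centre loss of nitrous acid from a nitroalkane. The starting material `[O:4]=[N+:8]([O-:2])[C:7]1(c2ccccc2)CCC[CH2:1]1` is a five-membered carbon ring, and C7, one of its ring carbons, carries a phenyl group and a nitro group and has no hydrogen of its own. The nitro group is attached through N8, which bears a formal plus charge; O4 is double-bonded to N8, and O2 is single-bonded to it and bears a formal minus charge. Next door in the ring stands C1, a plain methylene carbon with two hydrogens, one of them H1. Three drawn bonds change: H1-C1 breaks, H1-O2 forms and C7-N8 breaks. C1-C7 rises to a double bond. New in the products are that ring double bond in `[CH:1]1=[C:7](c2ccccc2)CCC1`, with C7 bearing the phenyl group and C1 bearing one hydrogen, and a separate small molecule, `[O:4]=[N:8][OH:2]`, in which O2 bears the former H1 and N8 carries no formal charge. Both barriers are electronic energies in the gas phase, counted from the reactant at its lowest located minimum, on geometries from B3LYP-D3(BJ)/def2-SVP. At M06-2X/def2-TZVP this step's barrier is 42.0 kcal/mol, at ωB97M-V/def2-TZVP 40.7 kcal/mol: a move by -1.3 kcal/mol. In its class 94 steps are computed alike, median move -1.5 kcal/mol; eight of ten moves range from -1.8 kcal/mol to -1.0 kcal/mol: this step lies inside that span. The barrier at ωB97M-V/def2-TZVP of a next step computed alike is estimated by its barrier at M06-2X/def2-TZVP with the class's median added, give or take 0.5 kcal/mol: eight of ten or more of the counted steps lay inside. With no median added, this step's two barriers, 42.0 kcal/mol and 40.7 kcal/mol, are 1.3 kcal/mol apart; the sum with the median, 40.5 kcal/mol, is 0.2 kcal/mol off, within the allowance. This step is not among the 94 steps counted.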